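In `CC(=O)c1ccc(C[S:4][O:8][CH2:9][C:2]#[CH:7])cc1>>CC(=O)c1ccc(C[S@@:4]([CH:7]=[C:2]=[CH2:9])=[O:8])cc1`, C7-S4 has to be made and C9-O8 has to be broken.

The step drawn here, read from left to right, is a [2,3]-sigmatropic rearrangement of a propargylic sulfenate to an allenyl sulfoxide.

What stands at the reacting atoms in the reactant, `CC(=O)c1ccc(C[S:4][O:8][CH2:9][C:2]#[CH:7])cc1`? S4 is a divalent sulfur with two neighbours: O8 and a methylene carbon. That methylene carbon is joined to a benzene ring, and the ring carries an acetyl group para to it. O8 links S4 to C9, a second methylene carbon. C9 is bonded to C2, and C2 is joined by a triple bond to C7, the terminal alkyne carbon, which bears one hydrogen.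

Where does the new bond reach? C7 stands at the other end of the three-carbon chain from C9, and the new bond ties it to S4. At the saddle point the reacting atoms S4, O8, C9, C2 and C7 form a ring of five atoms.

What is new in the product, `CC(=O)c1ccc(C[S@@:4]([CH:7]=[C:2]=[CH2:9])=[O:8])cc1`? C2-C9 rises to a double bond, and C9 is now a terminal methylene end. C7-C2, a triple bond in the reactant, is a double bond here, and C2 stands between two double bonds. C7 bears S4, one hydrogen and its double bond to C2. O8-S4 rises to a double bond, and O8 has S4 as its only neighbour. S4 carries O8, C7 and the methylene carbon of the benzyl group, and it is drawn with a defined configuration.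

Barriers from the reactant at its lowest located minimum, in electronic energy, in the gas phase, on geometries optimised at B3LYP-D3(BJ)/def2-SVP.

Between B3LYP-D3(BJ)/def2-SVP and B3LYP-D3(BJ)/def2-TZVP this step's barrier moves by -4.4 kcal/mol: from 21.5 kcal/mol to 17.1 kcal/mol.

Its class, 72 steps computed alike, has a median of -5.2 kcal/mol for that change, with eight of ten from -5.9 kcal/mol to -4.3 kcal/mol: this step lies inside that span.

For a next step computed alike expect the barrier at B3LYP-D3(BJ)/def2-TZVP within 0.9 kcal/mol of its barrier at B3LYP-D3(BJ)/def2-SVP plus the class's median: in the class itself that held for eight of ten or more of the steps.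

If nothing is added, this step's barrier at B3LYP-D3(BJ)/def2-SVP is 4.4 kcal/mol off the one at B3LYP-D3(BJ)/def2-TZVP; adding the median gives 16.3 kcal/mol and leaves 0.8 kcal/mol: within the allowance.

The 72 steps counted include this step.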